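How do I follow this reaction from the drawing along its path?

Good question, and the drawing is the place to start: `c1ccc([N+:3](=[CH2:2])[O-:5])cc1.C[C:7]#[C:4]C(F)F>>C[C:7]1=[C:4](C(F)F)[CH2:2][N:3](c2ccccc2)[O:5]1`. On the left, C2 is a methylene end with two hydrogens, doubly bonded to N3. N3 carries the phenyl ring and O5, with a formal plus charge on N3 and a formal minus charge on O5. In the second molecule, C4 and C7 are joined by a triple bond. C4 carries the difluoromethyl group and C7 carries a methyl group. In the first molecule the two ends of the chain of C2, N3 and O5 are C2 and O5; in the second molecule the two ends of the triple bond are C4 and C7.

Now read the right-hand side against the left. C2-C4 is a new bond and O5-C7 is a new bond. Two bonds form, and the drawn product holds a ring of five atoms: three carbons, one nitrogen and one oxygen. C2-N3 drops to a single bond. C4 and C7 stay joined, drawn double in the ring. N3-O5 is drawn single on both sides. The phenyl ring stays on N3, so the ring nitrogen carries it, while C7 with its methyl group is bonded to O5 and C4 with its difluoromethyl group is bonded to C2.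

The step drawn here, read from left to right, is a 1,3-dipolar cycloaddition of a nitrone to an alkyne.

Two conventions come in here, ahead of any number. The level is B3LYP-D3(BJ)/def2-SVP in the gas phase, the energies are given in electronic energy and a barrier is counted from the complex of the two partners, unless something else is named. The bond orders are of Wiberg's kind, in the IAO basis and the charges are IAO charges.

The pairs to watch are C2 with C4 and O5 with C7: 26% of the way along the stretch of the path in which the bonds change, the electronic energy at B3LYP-D3(BJ)/def2-SVP in the gas phase lies 10.7 kcal/mol above the complex of the two partners; C2-C4 measures 2.42 Å (bond order 0.15), O5-C7 measures 2.34 Å (0.15).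

Where does the transition state lie? The transition state comes at 42% of the stretch of the path in which the bonds change. How high does it stand? The calculation gives a 12.8 kcal/mol barrier in electronic energy above the complex of the two partners at B3LYP-D3(BJ)/def2-SVP in the gas phase, beside a 15.2 kcal/mol barrier in electronic energy above the complex of the two partners at ωB97M-V/def2-TZVP//B3LYP-D3(BJ)/def2-SVP in the gas phase.

How far have the two forming bonds come at that point? The two forming bonds have made 30% of their change in bond order at the transition state, on average: by that measure (under 40% early, over 60% late) it is early; where it lies on the way, in per cent of the stretch, is another measure. The path runs in one stage.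

Now turn to C2-C4 and O5-C7 once more: 97% of the way along the stretch of the path in which the bonds change, the electronic energy at B3LYP-D3(BJ)/def2-SVP in the gas phase lies 30.0 kcal/mol below the complex of the two partners; C2-C4 measures 1.57 Å (bond order 0.95), O5-C7 measures 1.48 Å (0.96).

The path goes on beyond the point at 97% of that stretch: the energy there is still 14.8 kcal/mol above the minimum at the product end of the path. The step as drawn has a reaction energy of -44.8 kcal/mol in electronic energy between the minima at the two ends of the path at B3LYP-D3(BJ)/def2-SVP in the gas phase.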